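Let us begin with what the forecaster has on the board and what it lacks. It has the two drawn molecules, the product, the list of bonds that change, and the note that the reacting atoms close a ring of six at the transition state, endo, with the formyl group s-cis to the reacting double bond beside it. It has no energy, no distance and no bond order from any calculation.

We name the molecules: partner A is `CC[c:3]1[cH:7][cH:9][cH:2]o1`, which bears C2, C3, C7 and C9, and partner B is `[CH2:8]=[C:1](Cl)C=O`, which bears C1 and C8. In partner A the ethyl group stands on C3, next to the ring oxygen, and C2 on the other side of that oxygen carries only a hydrogen. In partner B the chlorine and the formyl group both stand on C1, and C8 is a plain methylene end. Two bonds form, C3-C8 and C2-C1. In the product the ring oxygen bridges C3 and C2, C7-C9 rises to a double bond, and C8-C1 drops to a single bond. C3 and C1 both end up with four non-hydrogen neighbours.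

Now the reasoning from the structures alone. The forecaster reasoned that the ethyl group pushes electron density into the five-membered ring and that C2 would be the more nucleophilic end. It thought that chlorine and formyl leave C8 as the electron-poor end of partner B. The forecaster judged that pairing C2 with C1 uses this match only in part, and that two quaternary carbons would have to form. From this it expected a barrier somewhat above that of a plainer pairing, which should still be brought down by the chlorine and the endo carbonyl group. On the two new bonds, the forecaster expected C3-C8 to be the more advanced, since it thought the methylene end is open and the neighbouring oxygen donates into C3. The bond C2-C1 should then trail, in the forecaster's view, since C1 carries both chlorine and formyl. Finally, the forecaster argued that partner A gives up its ring stabilisation and that the product would lie only a little below the reactants, so the transition state should come early, with both new bonds still long; this inference is mistaken, since by the Hammond postulate a smaller energy release points to a later transition state, not an earlier one.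

We turn to the optimised saddle point and look at the methylene end. There we find a C3-C8 distance of 1.85 Å at the transition state. On this contact, the forecast of 2.15 Å for C3-C8 came out 0.30 Å too long. At the other end of the six-membered ring the calculation has a C2-C1 distance of 2.58 Å. The forecast of 2.50 Å for C2-C1 came out 0.08 Å too short, which counts as a hit.

Distances tell us where the atoms are; for how far the bonding has come we need another measure, and a word on it: by bond order is meant the Wiberg bond order in the IAO basis, by charge the IAO charge, at B3LYP-D3(BJ)/def2-SVP. On that measure C3-C8 has covered 62% of the way to its product bond order at the transition state, while C2-C1 has covered 22% of the way to its product bond order. Within the old ring of partner A we read a bond order of 1.53 for C7-C9 and a bond order of 1.19 for C3-C7. Electrons also move between the molecules: partner A has given up 0.28 e of charge at the transition state. For the pair of new bonds as a whole, the two forming bonds have made 42% of their change in bond order on average at the transition state. As to where on the path the saddle point sits, the blind forecast that the transition state would be early does not hold: the saddle point is central.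

That leaves the energies, and we fix the convention once: what follows is electronic energy with zero-point energy at ωB97M-V/def2-TZVP on geometries from B3LYP-D3(BJ)/def2-SVP in the gas phase wherever nothing else is named, with each barrier counted from the separated molecules. At the far side, the product comes with a -10.9 kcal/mol reaction energy in electronic energy with zero-point energy between the separate, relaxed molecules of the two sides at ωB97M-V/def2-TZVP//B3LYP-D3(BJ)/def2-SVP in the gas phase. For the climb itself the calculation gives a barrier of 17.4 kcal/mol in electronic energy with zero-point energy above the separated molecules at ωB97M-V/def2-TZVP//B3LYP-D3(BJ)/def2-SVP in the gas phase. The blind forecast of 17.5 kcal/mol for the barrier in electronic energy with zero-point energy above the separated molecules at ωB97M-V/def2-TZVP//B3LYP-D3(BJ)/def2-SVP in the gas phase came out 0.1 kcal/mol too high, which counts as a hit.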